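`C[N:4]=[N+:2]=[N-:5].CC(=O)[C:7](C)=[CH2:8]>>CC(=O)[C@@:7]1(C)[N:5]=[N:2][N:4](C)[CH2:8]1`

`COC[N:4]=[N+:2]=[N-:5].CC(=O)[C:7](C)=[CH2:8]>>COC[N:4]1[N:2]=[N:5][C@:7](C)(C(C)=O)[CH2:8]1`

The two reactions drawn here belong to one class: read from left to right, each is a 1,3-dipolar cycloaddition of an azide to an alkene.

The two reactions differ at one place: the group on N4, a methyl group in the methyl member and a methoxymethyl group in the methoxymethyl member. Each azide is an unbranched chain of three nitrogens, N4, N2 and N5, joined by double bonds, with a formal positive charge on the central N2 and a formal negative charge on the terminal N5. The alkene partner is the same molecule in both members: a methyl ketone whose carbonyl carbon is bonded to C7, where C7 also carries a methyl group and is double-bonded to the methylene end C8. Two bonds form in each reaction, N4-C8 and N5-C7, while N4-N2 and C8-C7 each drop to a single bond. The varied group stands directly on N4, an atom that gains a bond. In the methoxymethyl member the atom attached to N4 is a methylene carbon, and this carbon bears the methoxy oxygen. Each product is a neutral five-membered ring of N4, N2, N5, C7 and C8, with a double bond between N2 and N5. In this ring N4 carries the varied group, and C7 carries the methyl group and the acetyl group.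

The two barriers have the same kind of zero: the separated molecules; the barriers are given in electronic energy, in the gas phase; gaps of 1.0 kcal/mol or less are left uncalled; the energies at both levels rest on the geometries optimised at B3LYP-D3(BJ)/def2-SVP. At B3LYP-D3(BJ)/def2-SVP the calculation gives 10.6 kcal/mol for the methyl member and 8.7 kcal/mol for the methoxymethyl member, a gap of 1.9 kcal/mol with the methoxymethyl member as the lower. The methyl member's barrier stands at 16.4 kcal/mol and the methoxymethyl member's at 16.0 kcal/mol at ωB97M-V/def2-TZVP, a gap of 0.4 kcal/mol: too close to call. Between B3LYP-D3(BJ)/def2-SVP and ωB97M-V/def2-TZVP the two barriers move by +5.8 kcal/mol (the methyl member) and +7.3 kcal/mol (the methoxymethyl member): the gap (the methoxymethyl member's barrier less the methyl member's) goes from -1.9 kcal/mol to -0.4 kcal/mol and so moves by 1.5 kcal/mol. Taking the counted pairs of the class together, 648 pairs of 640 reactions, 6.3 kcal/mol is the median size of a barrier's move and 0.4 kcal/mol that of a gap's; eight of ten gaps move by 0.8 kcal/mol or less; among the 382 pairs with a called gap at B3LYP-D3(BJ)/def2-SVP the order is the same at ωB97M-V/def2-TZVP for 328, the other way round for none and too close to call for 54; the count takes in this pair too. As for a further pair of this class, the gap at B3LYP-D3(BJ)/def2-SVP stands for the gap at ωB97M-V/def2-TZVP, give or take 0.8 kcal/mol in eight cases of ten; the barriers themselves move at least twice as far: 6.3 kcal/mol in the median against 0.4 kcal/mol; these numbers are on the change of level alone, not on how true either level is. For this pair the gap's move is 1.5 kcal/mol: beyond the 0.8 kcal/mol that covers eight cases of ten; and the order that is called at B3LYP-D3(BJ)/def2-SVP cannot be called at ωB97M-V/def2-TZVP.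

How often such an estimate holds was counted on some computed cases of the class; for further cases it may hold less often.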